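At the transition state of `C/[CH:6]=[S+:1]/[O-:4].CO[CH:2]=[CH2:9]>>CO[C@@H:2]1[O:4][S:1][C@H:6](C)[CH2:9]1`, five reacting atoms form a ring, taken in turn C6, S1, O4, C2 and C9, and the shape of this transition state is endo. Three of these atoms come from `C/[CH:6]=[S+:1]/[O-:4]`. C6 carries the methyl group and one hydrogen and is double-bonded to S1, and S1 is singly bonded to O4. As drawn, S1 bears a formal positive charge and O4 a formal negative charge. C6 and O4 are the two ends of this three-atom chain. The other two atoms come from `[CH2:9]=[CH:2]OC`. C2 carries the methoxy group and one hydrogen, C9 is the methylene end, and a double bond joins the two. C2 and C9 are the two ends of this second unit.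

Each partner thus offers two ends to the other, and joining them end to end closes a ring. The new bond C6-C9 forms between the carbon bearing the methyl group and the methylene end. The new bond O4-C2 forms between the oxygen of the chain and the carbon bearing the methoxy group. Two bonds form, and none breaks as drawn. C6-S1 drops to a single bond, and C9-C2 drops to a single bond. S1-O4 is drawn as a single bond on both sides of the arrow.

The product `CO[C@H:2]1[CH2:9][C@@H:6](C)[S:1][O:4]1` is a saturated five-membered ring of one sulfur, one oxygen and three carbon atoms, and it carries no formal charge as drawn. S1 is bonded to O4 and C6. C2 now holds two oxygen atoms, O4 and that of the methoxy group. C9 is the methylene link between C2 and C6, and the drawing defines C2 and C6 as stereocentres.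

Each number in a solvent rests on single points at the gas-phase geometries, in electronic energy at B3LYP-D3(BJ)/def2-SVP, and is set against the gas phase; the barrier is counted from the complex of the two partners; up to 0.5 kcal/mol counts as about the same. The calculation gives this step a barrier of 10.3 kcal/mol in the gas phase. None of the four media moves the barrier by more than 0.5 kcal/mol: acetonitrile down 0.3 in the conductor-like model and down 0.5 in SMD, toluene down 0.1 and down 0.4: all four count as about the same as in the gas phase. Charges are IAO charges. The labelled atoms are C6, S1 and O4 of the three-atom chain and C2 and C9 of the second unit; at them the new bonds C6-C9 and O4-C2 form, and C6-S1 and C9-C2 drop to single bonds. At the transition state the labelled atoms bear 0.37 e less charge, signs aside, than at the reactant end of the path. Of every 100 of the 7,221 steps computed alike whose labelled atoms bear over 0.10 e less charge, signs aside, at the transition state, acetonitrile in the conductor-like model lowers the barrier in 31, leaves it about the same in 37 and raises it in 32: this step is one of the 37 with about the same barrier; in SMD acetonitrile leaves this step's barrier about the same. With the geometries unchanged, a better level, ωB97M-V/def2-TZVP, gives this step a gas-phase barrier of 18.0 kcal/mol.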